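I start from the structures. The reactant is `CCCNN`, a propyl chain on a hydrazine unit, and with labels it reads `C[CH2:3][CH2:5][NH:6][NH2:1]`. The products are `[H]/N=[NH+]\[CH2-]` and `CC`. One molecule goes in and two fragments come out.

I trace the atoms. C3 is the middle carbon of the chain. C5 is the carbon attached to N6. N1 is the terminal nitrogen, and it carries H1. In the products C3 sits in the two-carbon fragment and now holds H1. C5, N6 and N1 stay together in the other fragment, which is drawn with a negative formal charge on C5 and a positive one on N6.

Now I list the bond changes. C3-H1 forms. C5-C3 breaks. N1-H1 breaks. I count the loop that these atoms make: C3, C5, N6, N1, H1. The reacting atoms form a ring of five atoms at the transition state. The hydrogen crosses from one end of that loop to the other while the chain is cut.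

How high is the climb? I fix the convention before I take an energy: unless something else is named, an energy here is an electronic energy at ωB97M-V/def2-TZVP on geometries from B3LYP-D3(BJ)/def2-SVP in the gas phase, and a barrier is counted from the minimum at the reactant end of the path. For this reaction the calculation finds a barrier of 76.4 kcal/mol in electronic energy above the minimum at the reactant end of the path at ωB97M-V/def2-TZVP//B3LYP-D3(BJ)/def2-SVP in the gas phase. What do the two fragments cost relative to the reactant? The same path ends with a reaction energy of 31.6 kcal/mol in electronic energy between the minima at the two ends of the path at ωB97M-V/def2-TZVP//B3LYP-D3(BJ)/def2-SVP in the gas phase.

What number was available before this saddle point was located? I turn to the class.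

The members of the class share this much: C3-H1 forms, C5-C3 and N1-H1 break, and C5-N6 and N6-N1 change their bond order, from one reactant molecule, in the RGD1 data set, computed anew at B3LYP-D3(BJ)/def2-SVP. Nothing else is shared by rule. The numbers of the class are counted over 30 of the reactions of this class from the RGD1 data set that we have computed anew, each with a path of our own that joins its two ends.

The anchor I take from it is a median barrier of the class of 74.1 kcal/mol in electronic energy above the minimum at the reactant end of the path. Toward the upper end of the spread stands a 90th-percentile barrier of the class of 92.6 kcal/mol. On the side of the products the card holds a median reaction energy of the class of 33.6 kcal/mol in electronic energy.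

How close does the card land for my case? In the comparison, the class card's estimate of 74.0 kcal/mol for the barrier in electronic energy above the minimum at the reactant end of the path at ωB97M-V/def2-TZVP//B3LYP-D3(BJ)/def2-SVP in the gas phase, made without this reaction, came out 2.4 kcal/mol too low. How well does this way of estimating do over the counted reactions? The leave-out test yields a mean absolute error of 8.5 kcal/mol for the card's own estimate of the barrier in electronic energy (the median of the other members), each member left out in turn.

Now the lengths. I commit to the hydrogen transfer as my starting point. The card has a median C3-H1 length of 1.44 Å at the transition states of the class and a 10th-percentile C3-H1 length of 1.32 Å. For the bond that gives up the hydrogen it has a 10th-percentile N1-H1 length of 1.21 Å.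

What does the optimised saddle point of my own reaction look like? It shows 1.47 Å for C3-H1 and 2.51 Å for C5-C3 and 1.25 Å for N1-H1 at the transition state.

I check the card bond by bond. For the new bond to hydrogen, the class card's estimate of 1.44 Å for C3-H1 at the transition state, made without this reaction, came out 0.03 Å too short. For the cut in the chain, the class card's estimate of 2.46 Å for C5-C3 at the transition state, made without this reaction, came out 0.05 Å too short. For the bond at the terminal nitrogen, the class card's estimate of 1.27 Å for N1-H1 at the transition state, made without this reaction, came out 0.02 Å too long.

Where on the path does this saddle point lie, and which of the two breaking bonds has gone further? I need a measure for that: the bond orders are of Wiberg's kind, in the IAO basis, at B3LYP-D3(BJ)/def2-SVP. By that measure, this is a central transition state. Between the two breaking bonds, at the transition state, C5-C3 is further along than N1-H1.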